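`N[c:6]1o[cH:4][c:8](N)[c:7]1O`

The bonds change within a ring of four reacting atoms at the saddle point, closed by the new bond C6-C4. The starting material `Nc1coc(N)c1O` is a five-membered ring of one oxygen and four carbons; in labelled form it reads `N[c:6]1o[cH:4][c:8](N)[c:7]1O`. C6 and C4 are the two carbons bonded to the ring oxygen, C6 bearing an amino group and C4 a hydrogen. C7 carries the hydroxyl group and C8 the second amino group. In the product `N[C:6]12O[CH:4]1[C:8](N)=[C:7]2O` the bond C6-C4 forms across the ring, so the oxygen, C6 and C4 make up a three-membered ring joined to a four-membered carbon ring along the shared edge. In the drawn product the only double bond left in the ring system lies between C7 and C8.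

The saddle point and the minima on both sides were optimised at B3LYP-D3(BJ)/def2-SVP; every other level enters as a single point on those structures. For what follows, energies are given in electronic energy at B3LYP-D3(BJ)/def2-SVP in the gas phase, unless something else is named, and a barrier is counted from the minimum at the reactant end of the path. How high is the barrier at the level of the optimisation, and what does each of the other levels make of it? How much of it belongs to the dispersion term?

For this case, the barrier in electronic energy above the minimum at the reactant end of the path in the gas phase, always with the saddle point and the minima on both sides as optimised at B3LYP-D3(BJ)/def2-SVP, comes to 75.6 kcal/mol at B3LYP-D3(BJ)/def2-SVP, 75.1 kcal/mol at B3LYP/def2-SVP, 74.6 kcal/mol at M06-2X/def2-TZVP and 73.9 kcal/mol at ωB97M-V/def2-TZVP.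

The reaction energies are a separate matter. The level of the optimisation yields a reaction energy in electronic energy between the minima at the two ends of the path at B3LYP-D3(BJ)/def2-SVP in the gas phase that comes to 58.6 kcal/mol. Leaving the dispersion term out, one finds a reaction energy in electronic energy between the minima at the two ends of the path at B3LYP/def2-SVP//B3LYP-D3(BJ)/def2-SVP in the gas phase that comes to 57.9 kcal/mol. Next comes a reaction energy in electronic energy between the minima at the two ends of the path at M06-2X/def2-TZVP//B3LYP-D3(BJ)/def2-SVP in the gas phase that comes to 54.4 kcal/mol. The remaining level has a reaction energy in electronic energy between the minima at the two ends of the path at ωB97M-V/def2-TZVP//B3LYP-D3(BJ)/def2-SVP in the gas phase that comes to 53.1 kcal/mol.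

The shifts against the level of the optimisation come next. On the dispersion term, at B3LYP-D3(BJ)/def2-SVP, in electronic energy, the D3(BJ) dispersion term moves the barrier, counted from the minimum at the reactant end of the path, by 0.5 kcal/mol, which counts as about the same. For the remaining level, in electronic energy in the gas phase, the change from B3LYP-D3(BJ)/def2-SVP to ωB97M-V/def2-TZVP//B3LYP-D3(BJ)/def2-SVP lowers the barrier, counted from the minimum at the reactant end of the path, by 1.7 kcal/mol.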